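I begin with the drawing: `COc1cccc([C@:6]2(C)[CH2:1][C:8](=O)[O:5]2)c1`. C6 carries a methyl group and an aryl ring with a methoxy group in the meta position. Two ring atoms sit next to C6. One is C1, a methylene. The other is O5, the ring oxygen. C8 is a carbonyl carbon, bonded to C1 and O5. The ring has four atoms. I hold on to that and look for the ways to cut it.

I see two cuts, each taking a pair of opposite ring bonds. One is the loss of carbon dioxide: `COc1cccc([C@:6]2(C)[CH2:1][C:8](=O)[O:5]2)c1>>COc1cccc([C:6](C)=[CH2:1])c1.O=[C:8]=[O:5]`. Here C1-C8 breaks and C6-O5 breaks. C1-C6 rises to a double bond. O5-C8 rises to a double bond inside the carbon dioxide. The aryl ring and the methyl group stay on C6, which is now an alkene carbon. The other is the loss of a ketene: `COc1cccc([C@:6]2(C)[CH2:1][C:8](=O)[O:5]2)c1>>COc1cccc([C:6](C)=[O:5])c1.O=[C:8]=[CH2:1]`. Here C1-C6 breaks and O5-C8 breaks. C6-O5 rises to a double bond, giving a ketone at C6. C1-C8 rises to a double bond in the ketene. Both cuts use the same four ring bonds, paired differently.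

What should the groups on C6 do? The forecaster reasoned that breaking C6-O5 would leave C6 electron-poor. The forecaster thought that the aryl ring could delocalize that character at a tertiary benzylic centre. The forecaster argued that the oxygen end would carry charge comfortably. It argued that the stability of carbon dioxide should pull the barrier down. For the ketene route the forecaster expected no such advantage. It reasoned that cutting C1-C6 would leave a poorly stabilized primary methylene end. It thought that the ketene would be a high-energy, reactive product. The forecaster expected that the loss of carbon dioxide would have the lower barrier, and that the gap would be wide.

Barriers are counted from the reactant at its lowest located minimum; unless something else is named they are given in electronic energy, in the gas phase, at ωB97M-V/def2-TZVP//B3LYP-D3(BJ)/def2-SVP. On the pair of barriers, the blind forecast that the loss of carbon dioxide path would have the lower barrier holds: the barrier in electronic energy above the reactant at its lowest located minimum at ωB97M-V/def2-TZVP//B3LYP-D3(BJ)/def2-SVP in the gas phase on the loss of a ketene path, 52.7 kcal/mol, is higher than that on the loss of carbon dioxide path, 36.6 kcal/mol. The blind forecast of 18.0 kcal/mol for the gap by which the loss of carbon dioxide path would lie below the other, both barriers taken in electronic energy above the reactant at its lowest located minimum at ωB97M-V/def2-TZVP//B3LYP-D3(BJ)/def2-SVP in the gas phase, came out 1.9 kcal/mol too large, which counts as a hit.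

Now the two saddle points, one at a time. I watch the two breaking bonds in each. The optimised structure has C1-C8 at 1.68 Å and C6-O5 at 2.29 Å at the transition state of the loss of carbon dioxide path. I switch to the ketene exit and ask for its two breaking bonds. The calculation has C1-C6 at 2.42 Å and O5-C8 at 1.57 Å at the transition state of the loss of a ketene path.

I can put the two paths side by side now. The barrier in electronic energy above the reactant at its lowest located minimum at ωB97M-V/def2-TZVP//B3LYP-D3(BJ)/def2-SVP in the gas phase of the loss of a ketene path lies 16.1 kcal/mol above that of the loss of carbon dioxide path. The loss of carbon dioxide path is favoured over the loss of a ketene path, of the paths computed.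

How far has each path moved at its saddle point? The bond orders are of Wiberg's kind, in the IAO basis, at B3LYP-D3(BJ)/def2-SVP. The mean share of their change in bond order that the two breaking bonds have made at the transition state of the loss of carbon dioxide path, 55%, and that at the transition state of the loss of a ketene path, 54%, are about the same. I turn to the balance between the two breaking bonds. The synchronicity at the transition state of the loss of a ketene path, 0.72, is larger than that at the transition state of the loss of carbon dioxide path, 0.49. Which bond runs ahead in each pair? C6-O5 is further along than C1-C8 at the transition state of the loss of carbon dioxide path, and at the transition state of the loss of a ketene path, C1-C6 is further along than O5-C8. Where does each saddle point lie along its path? The transition state is central in both paths.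

Now the two sides of each equation. The reaction energy in electronic energy between the separate, relaxed molecules of the two sides at ωB97M-V/def2-TZVP//B3LYP-D3(BJ)/def2-SVP in the gas phase on the loss of a ketene path, 26.7 kcal/mol, is higher than that on the loss of carbon dioxide path, -6.2 kcal/mol. One last pair of numbers comes from the method behind the geometries. The barrier in electronic energy above the reactant at its lowest located minimum at B3LYP-D3(BJ)/def2-SVP in the gas phase on the loss of a ketene path, 45.5 kcal/mol, is higher than that on the loss of carbon dioxide path, 30.1 kcal/mol.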